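The forecaster could see the drawn structures, the list of bonds that change, and the level and medium of the calculation; it could see no energy, no distance and no bond order. The reactant is `COC(=O)CCOC=O`, and the labelled reaction is `COC(=O)[CH2:1][CH2:4][O:2][CH:5]=[O:3]>>COC(=O)[CH:1]=[CH2:4].[O:2]=[CH:5][OH:3]`. C1 bears the methyl ester group and the hydrogen H1. Its neighbour C4 is a methylene carbon that carries the formate unit through O2. Beyond O2 stands the formyl carbon C5 with its carbonyl oxygen O3. The products are `[CH2:4]=[CH:1]C(=O)OC` and `[O:2]=[CH:5][OH:3]`. To reach them, H1-O3 forms, while H1-C1 breaks and C4-O2 breaks. C1-C4 rises to a double bond. Within the formate unit, O2-C5 rises to a double bond and C5-O3 drops to a single bond. The reacting atoms H1, C1, C4, O2, C5 and O3 close a ring of six atoms at the transition state.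

The forecaster pictured a single event in which the electrons move once around this ring. It reasoned that the ester group on C1 would make H1 more acidic and would steady negative character left on C1. It also expected the growing carbon-carbon double bond to be conjugated with the ester carbonyl, which should bring the transition state down in energy. The forecaster argued that the primary carbon C4 could carry hardly any cationic character, so bond breaking and bond making should stay balanced. The barrier was nonetheless expected to remain high, since the forecaster thought that a strong carbon-hydrogen bond and a carbon-oxygen single bond would both be giving way. The hydrogen was expected near the midpoint of its transfer and somewhat closer to the receiving oxygen than to the carbon it leaves. The transition state as a whole should then be central.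

The geometry of the hydrogen transfer comes up next. At the start the optimised structure has an H1-C1 distance of 1.10 Å at the reactant end of the path, and the saddle point shows an H1-C1 distance of 1.45 Å at the transition state. On this breaking bond, the forecast of 1.35 Å for H1-C1 was 0.10 Å too short, which counts as a hit. On the oxygen side of the transfer the computed saddle point has an H1-O3 distance of 1.18 Å, to be set beside an H1-O3 distance of 0.97 Å at the product end of the path. The blind forecast of 1.25 Å for H1-O3 at the transition state was 0.07 Å too long, which counts as a hit. The third bond of the set goes from a C4-O2 distance of 1.44 Å at the reactant end of the path to a C4-O2 distance of 1.81 Å at the transition state. The four atoms of the eliminating fragment enclose an angle H1-C1-C4-O2 of -6° at the transition state. The saddle point carries a single imaginary frequency of 1355i cm-1; of the stretching of the three forming and breaking bonds in the imaginary mode, H1-C1 makes up 52%, and of the stretching of the three forming and breaking bonds in the imaginary mode, H1-O3 makes up 47%.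

The next question is how high this ring lies above the ester. By convention, energies are given in electronic energy at ωB97M-V/def2-TZVP//B3LYP-D3(BJ)/def2-SVP in the gas phase, unless something else is named, and a barrier is counted from the minimum at the reactant end of the path. In the calculation, the barrier in electronic energy above the minimum at the reactant end of the path in the gas phase, always with the saddle point and the minima on both sides as optimised at B3LYP-D3(BJ)/def2-SVP, comes to 41.5 kcal/mol at B3LYP-D3(BJ)/def2-SVP, 49.6 kcal/mol at M06-2X/6-31G(d), 46.7 kcal/mol at M06-2X/def2-TZVP, 45.4 kcal/mol at ωB97X-D/def2-SVP and 45.3 kcal/mol at ωB97M-V/def2-TZVP. For the height of the step, the blind forecast of 45.0 kcal/mol for the barrier in electronic energy above the minimum at the reactant end of the path at ωB97M-V/def2-TZVP//B3LYP-D3(BJ)/def2-SVP in the gas phase was 0.3 kcal/mol too low, which counts as a hit. The products lie at a reaction energy in electronic energy between the minima at the two ends of the path at ωB97M-V/def2-TZVP//B3LYP-D3(BJ)/def2-SVP in the gas phase that comes to 12.7 kcal/mol.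

What remains is where along the change the saddle point stands. Throughout, charges are IAO charges and bond orders are Wiberg bond orders in the IAO basis, at B3LYP-D3(BJ)/def2-SVP. For the hydrogen, H1-C1 has made 63% of its change in bond order at the transition state and H1-O3 has made 57% of its change in bond order. For the bond to the leaving oxygen, C4-O2 has made 45% of its change in bond order. Over the set, the three forming and breaking bonds have made 55% of their change in bond order on average. Concerning the position of the saddle point, the blind forecast that the transition state would be central holds: the saddle point is central.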